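`[BH3-:8][NH3+:4].CC(C)(c1ccncc1)[CH:2]=[O:7]>>[BH2:8][NH2:4].CC(C)(c1ccncc1)[CH2:2][OH:7]`

`[BH3-:8][NH3+:4].CC(C)(c1ccccn1)[CH:2]=[O:7]>>[BH2:8][NH2:4].CC(C)(c1ccccn1)[CH2:2][OH:7]`

The pair shown is made of two reactions of a single class: from left to right as drawn, a transfer of two hydrogens from an amine borane to a carbonyl group each time.

The single change between the two reactions is the place of the ring nitrogen in the pyridyl group: the ring is bonded through the carbon opposite that nitrogen in the 4-pyridyl member and through the carbon adjacent to it in the 2-pyridyl member. On the left-hand side of each reaction stand the amine borane, with a formal negative charge on B8 and a formal positive charge on N4, and an aldehyde whose carbonyl group is made of C2 and O7. On the right-hand side stand a neutral molecule of B8 and N4, with two hydrogens on each of these atoms, and a primary alcohol that contains C2 and O7. In both members the right-hand side has H4-O7 and H8-C2, which the left-hand side lacks; H4-N4 and B8-H8 are gone, and C2-O7 drops to a single bond. On both sides of each reaction the pyridyl group is bonded to a quaternary carbon, which carries two methyl groups and is bonded to C2. The ring nitrogen stands five bonds from C2 in the 4-pyridyl member and three bonds from C2 in the 2-pyridyl member.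

Either member's reaction energy is a difference between the separate, relaxed molecules of the two sides: right-hand side less left-hand side; neither the kind of energy nor the level changes: each number is an electronic reaction energy at B3LYP-D3(BJ)/def2-SVP; two reaction energies within 1.0 kcal/mol of each other are too close to call; otherwise the more negative one is named as the lower; structures are not part of the comparison: reactants and products are the gas-phase ones in both media. In the gas phase, -22.7 kcal/mol is computed as the reaction energy of the 4-pyridyl member, -26.2 kcal/mol as that of the 2-pyridyl member; the 2-pyridyl member's reaction energy is the lower of the two, by 3.5 kcal/mol. In a conductor-like polarizable continuum model of toluene the reaction energy of the 4-pyridyl member is -16.7 kcal/mol and that of the 2-pyridyl member -20.1 kcal/mol; the 2-pyridyl member's reaction energy is the lower of the two, by 3.4 kcal/mol. The 2-pyridyl member's reaction energy less the 4-pyridyl member's equals the energy of an exchange on paper, in which the 2-pyridyl member's reaction runs forwards and the 4-pyridyl member's backwards. On going from the gas phase to the conductor-like model of toluene the reaction energy of the 4-pyridyl member shifts by +6.0 kcal/mol, the one of the 2-pyridyl member by +6.1 kcal/mol: the difference goes from -3.5 kcal/mol to -3.4 kcal/mol, a change of 0.1 kcal/mol. In this class, where 271 pairs of 249 reactions are counted, the median shift of a reaction energy is 5.8 kcal/mol in size, the median change of a difference 0.4 kcal/mol; eight in ten differences change by 0.7 kcal/mol or less; for the 198 pairs that can be ranked in the gas phase, the ranking in the conductor-like model of toluene is the same in 190, reversed in none and too close to call in 8; this pair was itself counted. If a further pair from the class is to be judged, take the difference in the conductor-like model of toluene to be its value in the gas phase: within 0.7 kcal/mol of that value eight times out of ten; the ranking is kept in 190 of 198 ranked pairs; for a single reaction energy the median shift is 5.8 kcal/mol, two times the difference's 0.4 kcal/mol or more; the 0.7 kcal/mol reflects how the differences scatter, not how accurate the continuum model is. This pair's own difference changes by 0.1 kcal/mol between the two settings, within the rule's 0.7 kcal/mol; and the 2-pyridyl member keeps the lower reaction energy from the gas phase to the conductor-like model of toluene.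

How often such an estimate holds was counted on some computed cases of the class; for further cases it may hold less often.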